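`C/[N+:2]([CH2-:9])=[CH:1]/[C:4](C)=O.O=[N+]([O-])[CH:8]=[CH2:3]`

Start with what hangs on the reacting carbons: C1 carries an acetyl group through C4, C8 carries a nitro group, and C3 and C9 are plain methylene ends. The step as drawn is `C/[N+:2]([CH2-:9])=[CH:1]/[C:4](C)=O.O=[N+]([O-])[CH:8]=[CH2:3]>>C[N:2]1[CH2:9][C@H:8]([N+](=O)[O-])[CH2:3][C@@H:1]1[C:4](C)=O`.

As drawn, from left to right, this step is a 1,3-dipolar cycloaddition of an azomethine ylide to an alkene.

On the left stand two molecules. In the ylide, a double bond joins C1 to N2; N2 also bears a methyl group and the formal plus charge, and C9, bonded to N2, bears the formal minus charge. The other molecule is nitroethene, with its double bond between C3 and C8. On the right stands one molecule, a pyrrolidine: a five-membered ring of one nitrogen and four carbons. Two new bonds make that ring. C1-C3 forms between the acetyl-bearing carbon and the methylene end of the nitroethene. C9-C8 forms between the methylene end of the ylide and the nitro-bearing carbon. C3-C8 drops to a single bond, and the carbon-nitrogen double bond of the ylide is drawn single in the product. No bond breaks outright. The formal charges on N2 and C9 are gone from the drawing. In the product, C1 and C8 are stereocentres, each drawn with a set configuration.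

Electronic energies in the gas phase are used throughout; each reaction energy is taken between the separate, relaxed molecules of the two sides; one set of geometries, optimised at B3LYP-D3(BJ)/def2-SVP, serves both levels.

The reaction energy of this step is -55.5 kcal/mol at B3LYP-D3(BJ)/def2-SVP, -47.6 kcal/mol at B3LYP-D3(BJ)/def2-TZVP; the shift is +7.9 kcal/mol.

Within the class, over 449 counted steps, the same change of level shifts the reaction energy by +6.7 kcal/mol in the median, by +5.9 kcal/mol to +8.0 kcal/mol in eight of ten; this step, one of those counted, lies inside that span.

On a further step of the class, its reaction energy at B3LYP-D3(BJ)/def2-SVP plus 6.7 kcal/mol stands for the one at B3LYP-D3(BJ)/def2-TZVP; the margin is 1.3 kcal/mol, that span's farthest reach from its median; such a margin covers the move from one level to the other and says nothing of the error left at the second.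

On this step: -55.5 kcal/mol plus 6.7 kcal/mol gives -48.8 kcal/mol; the value computed at B3LYP-D3(BJ)/def2-TZVP is -47.6 kcal/mol; 1.2 kcal/mol apart, inside the margin. With the geometries unchanged, a better level, ωB97M-V/def2-TZVP, gives this step a reaction energy of -60.9 kcal/mol.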